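What can be read off the structures as drawn? The reactant of the methyl member, `C=[C:1]([O:6]C)[C:4](C)=[CH2:9]`, is a diene whose two inner carbons are C1 and C4. C1 bears the oxygen O6, C4 bears a methyl group, and C9 is the methylene end of the double bond at C4. The hydrogen member, `C=[C:1]([OH:6])[C:4](C)=[CH2:9]`, has the same carbon skeleton.

Which bonds must change? The product of the methyl member is `C=[C:1]=[C:4](C)[CH2:9][O:6]C`. C1-O6 breaks and C9-O6 forms. C4-C9 drops to a single bond and C1-C4 rises to a double bond. The reacting atoms C1, C4, C9 and O6 form a ring of four atoms at the transition state.

What is varied, and where does it sit? The group on O6 is a methyl group in one member and a hydrogen in the other. It stands on the very atom that gives up one bond and takes on another.

What would one expect from the structures alone? The forecaster pictured a transition state with separated charge, in which the oxygen would carry negative charge. The forecaster reasoned that a methyl group on that oxygen would spread such a charge, whereas a hydrogen would give no such help. It thought that the methyl group would also stabilise the reactant, but that this effect should count for less. The forecaster expected the methyl member to have the lower barrier, by a small gap.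

On what footing do the energies stand? Throughout, barriers are counted from the reactant as the data set optimised it on its own; unless something else is named they are given in electronic energy, in the gas phase, at B3LYP-D3/TZVP. The energies are the RGD1 data set's own, at B3LYP-D3/TZVP; the set assigned each saddle point to its reaction with a trained classifier and reports no path followed from any of them at a DFT level; bond orders and charges are ours, at B3LYP-D3(BJ)/def2-SVP on the data set's geometries.

Which member has which barrier? The blind forecast that the methyl member would have the lower barrier holds: the barrier in electronic energy at B3LYP-D3/TZVP in the gas phase (above the reactant as the data set optimised it on its own) for the hydrogen member, 78.7 kcal/mol, is higher than that for the methyl member, 76.8 kcal/mol. As to the size of the difference, the blind forecast of 2.0 kcal/mol for the gap by which the methyl member would lie below the other, both barriers taken in electronic energy at B3LYP-D3/TZVP in the gas phase (above the reactant as the data set optimised it on its own), came out 0.1 kcal/mol too large, which counts as a hit. Set from one member to the other, the barrier in electronic energy at B3LYP-D3/TZVP in the gas phase (above the reactant as the data set optimised it on its own) of the methyl member lies 1.9 kcal/mol below that of the hydrogen member.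

How are bonds and charges counted? In what comes next, the charges are IAO charges and the bond orders are of Wiberg's kind, in the IAO basis, at B3LYP-D3(BJ)/def2-SVP on the data set's geometries.

How far has the breaking bond at O6 come? The calculation finds that the share of its change in bond order that C1-O6 has made at the transition state of the methyl member, 52%, is larger than the share of its change in bond order that O6-C1 has made at the transition state of the hydrogen member, 45%.

And the forming bond? For C9-O6, the share of its change in bond order that C9-O6 has made at the transition state of the hydrogen member, 60%, is larger than that at the transition state of the methyl member, 53%. Within one member, at the transition state of the methyl member, C9-O6 and C1-O6 are about equally far along. For the pair, the transition state is central in both members.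

What charge sits on the reacting atoms at the saddle point? On the oxygen, the charge on O6 at the transition state of the methyl member, -0.39 e, is more positive than that at the transition state of the hydrogen member, -0.46 e. On the carbon that gives it up, the charge on C1 at the transition state of the hydrogen member, 0.19 e, and that at the transition state of the methyl member, 0.18 e, are about the same.

What do the two sides of the step give in energy? In the computed energies, the reaction energy in electronic energy at B3LYP-D3/TZVP in the gas phase (between the molecules of the two sides, each as the data set optimised it on its own) for the methyl member, 15.6 kcal/mol, is lower than that for the hydrogen member, 17.2 kcal/mol.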